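`O=[C:5]=[C:6](F)F.N#C[C:4]#[CH:3]`

Two fluorines sit on C6 of the ketene, and C5 next to it carries the oxygen. On the other partner a cyano group sits on C4, and C3 bears a hydrogen. The reaction as drawn is `O=[C:5]=[C:6](F)F.N#C[C:4]#[CH:3]>>N#C[C:4]1=[CH:3][C:5](=O)[C:6]1(F)F`.

As drawn, from left to right, this step is a [2+2] cycloaddition of a ketene with an alkyne to a cyclobutenone.

C6-C4 and C5-C3 are the two new bonds, and C6-C5 drops to a single bond. C3-C4 is drawn triple on the left and double on the right. Between these two ends lies one saddle point. How high is it, and does that height depend on the kind of energy quoted? From where should the count start?

The height comes first. What follows is electronic energy at ωB97M-V/def2-TZVP on geometries from B3LYP-D3(BJ)/def2-SVP in the gas phase, with each barrier counted from the separated molecules, wherever nothing else is named. The calculation gives a barrier of 14.4 kcal/mol at ωB97M-V/def2-TZVP//B3LYP-D3(BJ)/def2-SVP in the gas phase, in electronic energy, above the separated molecules.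

What does vibration do to this number? Zero-point energy is the energy of vibration that a molecule keeps even in its lowest vibrational state. With it included, the saddle point stands at a barrier of 14.6 kcal/mol at ωB97M-V/def2-TZVP//B3LYP-D3(BJ)/def2-SVP in the gas phase, in electronic energy with zero-point energy, above the separated molecules. Going from electronic energy to electronic energy with zero-point energy at B3LYP-D3(BJ)/def2-SVP in the gas phase moves the barrier, counted from the separated molecules, by 0.2 kcal/mol: the two values count as about the same.

What about enthalpy? This kind of energy brings a barrier of 14.0 kcal/mol at ωB97M-V/def2-TZVP//B3LYP-D3(BJ)/def2-SVP in the gas phase, in enthalpy, above the separated molecules. Going from electronic energy to enthalpy at B3LYP-D3(BJ)/def2-SVP in the gas phase moves the barrier, counted from the separated molecules, by 0.4 kcal/mol: the two values count as about the same.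

And free energy? For the same saddle point, the calculation arrives at a barrier of 24.4 kcal/mol at ωB97M-V/def2-TZVP//B3LYP-D3(BJ)/def2-SVP in the gas phase, in free energy (harmonic, 1 atm), above the separated molecules. Going from electronic energy to free energy (harmonic, 1 atm) at B3LYP-D3(BJ)/def2-SVP in the gas phase raises the barrier, counted from the separated molecules, by 10.0 kcal/mol.

How does the treatment of the low modes enter? That choice leads to a barrier of 25.2 kcal/mol at ωB97M-V/def2-TZVP//B3LYP-D3(BJ)/def2-SVP in the gas phase, in free energy (low modes after Grimme, 1 atm), above the separated molecules.

What remains is the standard state. The harmonic treatment then comes to a barrier of 22.5 kcal/mol at ωB97M-V/def2-TZVP//B3LYP-D3(BJ)/def2-SVP in the gas phase, in free energy (harmonic, 1 M), above the separated molecules. The treatment of the low modes comes to a barrier of 23.3 kcal/mol at ωB97M-V/def2-TZVP//B3LYP-D3(BJ)/def2-SVP in the gas phase, in free energy (low modes after Grimme, 1 M), above the separated molecules.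

So far every count has started from the separated molecules. What if it starts from the complex that the two partners form? That zero brings a barrier of 16.2 kcal/mol at ωB97M-V/def2-TZVP//B3LYP-D3(BJ)/def2-SVP in the gas phase, in electronic energy, above the complex of the two partners. In free energy, the same zero brings a barrier of 18.9 kcal/mol at ωB97M-V/def2-TZVP//B3LYP-D3(BJ)/def2-SVP in the gas phase, in free energy (harmonic, 1 atm), above the complex of the two partners.

How far apart do the two zeros lie? Counted from the complex of the two partners the barrier in electronic energy at B3LYP-D3(BJ)/def2-SVP in the gas phase is 3.3 kcal/mol higher than counted from the separated molecules. Keep basis-set superposition in mind: with a double-zeta basis, partners that sit close use each other's basis functions, so the complex and the saddle point both come out a few kcal/mol too low relative to the separated molecules.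

Where does the step lead? The step has a reaction energy of -67.3 kcal/mol at ωB97M-V/def2-TZVP//B3LYP-D3(BJ)/def2-SVP in the gas phase, in electronic energy, between the minima at the two ends of the path. The path shows a reaction energy of -65.1 kcal/mol at B3LYP-D3(BJ)/def2-SVP in the gas phase, in electronic energy, between the minima at the two ends of the path.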